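Methoxy member: `CO/[C:6]([CH3:8])=[CH:2]/[C:9](C)=[O:1]>>CO[C:6](=[CH2:8])/[CH:2]=[C:9](/C)[OH:1]`

4-methoxyphenyl member: `COc1ccc(/[C:6]([CH3:8])=[CH:2]/[C:9](C)=[O:1])cc1>>COc1ccc([C:6](=[CH2:8])/[CH:2]=[C:9](/C)[OH:1])cc1`

The two reactions drawn here belong to one class: read from left to right, each is a [1,5] sigmatropic shift of hydrogen from a methyl group, cis to the carbonyl group, to the oxygen of an enone or enal, giving a dienol.

Same in both: the chain that reacts, C8, C6, C2, C9, O1. In the methoxy member and the 4-methoxyphenyl member alike, C9 is the carbonyl carbon, double-bonded to O1 and carrying a methyl group that takes no part. C9 is joined to C2, a vinyl carbon with one hydrogen, and C2 is double-bonded to C6. C6 carries the methyl carbon C8, and H8 is one of the hydrogens on C8. The bond changes are shared, all in the same step: H8-C8 breaks and H8-O1 forms. Along the chain, C8-C6 rises to a double bond, C6-C2 drops to a single bond, C2-C9 rises to a double bond, and C9-O1 drops to a single bond.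

What differs is the second group on C6. In the methoxy member it is a methoxy group, bonded to C6 through its oxygen. In the 4-methoxyphenyl member it is a benzene ring bonded to C6 through a ring carbon, with a methoxy group on the opposite ring carbon. Either way the group sits directly on C6, a chain atom whose two chain bonds change, and C6 is bonded to C8, the carbon that gives up H8. Each product is a dienol with a methylene end at C8, a hydroxyl group at O1, and the group still on C6.

No lower barrier is named where the two lie within 1.0 kcal/mol; every barrier below is computed at B3LYP-D3(BJ)/def2-SVP in the gas phase; the zero of both barriers is the reactant at its lowest located minimum; both kinds of energy are computed on one set of geometries, optimised at B3LYP-D3(BJ)/def2-SVP, with the harmonic frequencies from there; 298.15 K and 1 atm, ideal gas, are the conditions of the free energies.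

The barriers in electronic energy are 27.3 kcal/mol for the methoxy member and 26.0 kcal/mol for the 4-methoxyphenyl member; the gap is 1.3 kcal/mol, and the lower barrier is the 4-methoxyphenyl member's.

The methoxy member comes to a barrier of 25.9 kcal/mol in free energy, the 4-methoxyphenyl member to one of 24.5 kcal/mol; between the two lies a gap of 1.4 kcal/mol, the 4-methoxyphenyl member being the lower.

From electronic energy to free energy the methoxy member's barrier moves by -1.4 kcal/mol and the 4-methoxyphenyl member's by -1.5 kcal/mol; the gap between the two, counted as the 4-methoxyphenyl member's barrier less the methoxy member's, changes from -1.3 kcal/mol to -1.4 kcal/mol, by 0.1 kcal/mol.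

With 75 pairs of 67 reactions of this class counted, a barrier's move has a median size of 1.5 kcal/mol, a gap's move one of 0.3 kcal/mol, and eight of ten gaps move by no more than 0.6 kcal/mol; counted over the 28 pairs whose gap is called in electronic energy: the same order in free energy in 22, the other order in none, too close to call in 6; this pair is one of those counted.

Should a further pair of this class come up, the gap in free energy is usually found within 0.6 kcal/mol of the gap in electronic energy; against a gap's 0.3 kcal/mol, a barrier's own median move is 1.5 kcal/mol: twice as much or more; the 0.6 kcal/mol comes from the spread of the gaps' moves and says nothing of the error of the harmonic treatment.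

This pair's own move of the gap, 0.1 kcal/mol, lies within the 0.6 kcal/mol that covers eight cases of ten; and the order stands: the lower barrier is the 4-methoxyphenyl member's in electronic energy and in free energy.

How often such an estimate holds was counted on some computed cases of the class; for further cases it may hold less often.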